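`C[C@H]1[NH:1][C@H:5]1C#N`

N1-H5 and C5-H5 are the bonds to be made and broken in the step `C[C@H]1[NH:1][C@H:5]1C#N>>C[C@H]1[NH2+:1][C-:5]1C#N`. The steps of one class all share one pattern of changing bonds between the same elements; in this step a hydrogen-nitrogen bond forms and a carbon-hydrogen bond breaks; the members are steps that start from one molecule, taken from two public data sets and computed anew. The sorting looks at the changing bonds and at which of them share an atom, at nothing beyond in the molecule; the members hold up to 9 non-hydrogen atoms.

The reactant is a neutral three-membered ring of N1, C5 and one further carbon, which carries a methyl group and a hydrogen and is bonded to both N1 and C5. N1 bears one hydrogen besides its two ring bonds and has no formal charge. C5 carries the cyano group and H5, and it is a stereocentre as drawn. H5 starts on C5 and ends on N1. These two atoms are direct neighbours in the ring, so the hydrogen passes between adjacent atoms of one molecule, and no second molecule takes part. In the product N1 bears two hydrogens, the former H5 among them, and a formal positive charge. C5 bears a formal negative charge and, beside its ring bonds, the cyano group alone, with no hydrogen and no stereo mark as drawn. The two formal charges of the product stand on adjacent ring atoms.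

Counted from the minimum at the reactant end of the path: electronic energies, gas phase, geometries from B3LYP-D3(BJ)/def2-SVP throughout. From M06-2X/def2-TZVP to ωB97M-V/def2-TZVP this step's barrier goes from 64.3 kcal/mol to 62.6 kcal/mol: by -1.7 kcal/mol. The 223 steps of its class computed alike show -1.2 kcal/mol in the median for that change, eight of ten between -2.5 kcal/mol and 0.0 kcal/mol: this step lies inside that span. The class's median move, -1.2 kcal/mol, is smaller than the allowance, so it is the allowance that counts; the barrier at ωB97M-V/def2-TZVP of a next step computed alike is estimated by its barrier at M06-2X/def2-TZVP with the class's median added, give or take 1.3 kcal/mol: it held in eight of ten or more of these steps. This step itself: 64.3 kcal/mol at M06-2X/def2-TZVP against 62.6 kcal/mol at ωB97M-V/def2-TZVP, 1.7 kcal/mol apart; with the median added 63.1 kcal/mol, 0.5 kcal/mol apart: within the allowance. This step is one of the 223 steps counted.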